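`[CH:6]#[N+:8][O-:2].COC[C:3](C(=O)OC)=[CH2:1]`

One group changes between the two reactions: the hydrogen on C6 of `[CH:6]#[N+:8][O-:2]` gives way to a trifluoromethyl group in `[O-:2][N+:8]#[C:6]C(F)(F)F`. The other molecule, `[CH2:1]=[C:3](COC)C(=O)OC`, stays as it is in both, with its ester group and its methoxymethyl group on C3. The varied group sits directly on a reacting atom: C6 is where the new bond C6-C1 forms. Across N8 from C6 stands O2, and there the new bond O2-C3 forms. These two bonds close a ring of five atoms, C1, C3, O2, N8 and C6, while C1-C3 drops to a single bond and C6-N8 drops to a double bond. What does the change on C6 do to the barrier? Does it show at the transition state in the bond that forms on C6 itself, in the bond at the other end of the three-atom unit, or in both? And where does the step end?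

Barriers are counted from the separated molecules; unless something else is named they are given in electronic energy, in the gas phase, at ωB97M-V/def2-TZVP//B3LYP-D3(BJ)/def2-SVP. As for the group on C6, from the hydrogen member to the trifluoromethyl member the barrier in electronic energy above the separated molecules at ωB97M-V/def2-TZVP//B3LYP-D3(BJ)/def2-SVP in the gas phase goes down by 4.0 kcal/mol, from 12.1 kcal/mol to 8.1 kcal/mol.

Now the saddle points, taken one bond at a time. By bond order is meant the Wiberg bond order in the IAO basis, at B3LYP-D3(BJ)/def2-SVP. The transition state is early in both members. The group stands on C6. The next bond to ask about is C6-C1. The optimised structures show 2.17 Å for C6-C1 and 2.47 Å for O2-C3 at the transition state of the hydrogen member, and 2.17 Å for C6-C1 and 2.58 Å for O2-C3 at the transition state of the trifluoromethyl member. Side by side, the two members are about the same in the C6-C1 distance, the share of its change in bond order that C6-C1 has made and the share of its change in bond order that O2-C3 has made, all at the transition state. The bond at the other end comes next. In the calculation, O2-C3 at the transition state of the trifluoromethyl member, 2.58 Å, is longer than that bond at the transition state of the hydrogen member, 2.47 Å.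

The step ends at the closed ring. For the two products, the reaction energy in electronic energy between the separate, relaxed molecules of the two sides at ωB97M-V/def2-TZVP//B3LYP-D3(BJ)/def2-SVP in the gas phase for the trifluoromethyl member, -56.0 kcal/mol, is lower than that for the hydrogen member, -48.6 kcal/mol. Set beside the barriers from the start of this discussion, the barrier in electronic energy above the separated molecules at B3LYP-D3(BJ)/def2-SVP in the gas phase for the trifluoromethyl member, 2.8 kcal/mol, is lower than that for the hydrogen member, 7.3 kcal/mol.

How does the O2-C3 distance at the transition state go with the barrier in this pair?

In this pair the lower barrier in electronic energy above the separated molecules at ωB97M-V/def2-TZVP//B3LYP-D3(BJ)/def2-SVP in the gas phase goes with the longer O2-C3 distance at the transition state.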